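What bonds change in `C[C:2](=[CH:8][CH-:4][N+:7](C1CC1)=[CH2:3])[CH3:6]>>C[C:2](/[CH:8]=[CH:4]\[N:7](C1CC1)[CH3:3])=[CH2:6]`, and how high is its barrier?

The bond to be made is H6-C3, and the bond to be broken is H6-C6. The step drawn here, read from left to right, is a [1,6] shift of hydrogen from a methyl group, cis to the dipole on the far carbon of the vinyl group, to the methylene end of a vinyl azomethine ylide, giving an N-methyl-1-aminodiene. In the reactant, N7 carries the formal positive charge and bears a cyclopropyl group; it is double-bonded to C3, a methylene carbon, and single-bonded to C4. C4 carries the formal negative charge and one hydrogen. It is joined to C8, which has one hydrogen and a double bond to C2. C2 bears two methyl groups, and C6 is the one that gives up H6. As H6 passes from C6 to C3, C6-C2 rises to a double bond and C2-C8 drops to a single bond. C8-C4 rises to a double bond and N7-C3 drops to a single bond. In the product, `[CH2:6]=[C:2](C)/[CH:8]=[CH:4]\[N:7]([CH3:3])C1CC1`, the formal charges are gone, C3 is a methyl group on N7, C6 is a methylene end on C2, and C2 and N7 stand cis across C8-C4.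

Geometries from B3LYP-D3(BJ)/def2-SVP; on them electronic energies in the gas phase, barriers from the reactant at its lowest located minimum. At B3LYP/def2-SVP this step's barrier is 6.7 kcal/mol, at B3LYP-D3(BJ)/def2-SVP 5.0 kcal/mol: a move by -1.7 kcal/mol. In its class 127 steps are computed alike, median move -1.5 kcal/mol; eight of ten are found in the span from -2.2 kcal/mol to -0.2 kcal/mol: this step lies inside that span. For a next step of this class computed alike, add the class's median to its barrier at B3LYP/def2-SVP and allow 1.3 kcal/mol either way for the barrier at B3LYP-D3(BJ)/def2-SVP: in eight of ten cases or more a counted step stayed within the allowance. Taken as it is, this step's barrier at B3LYP/def2-SVP misses the one at B3LYP-D3(BJ)/def2-SVP by 1.7 kcal/mol; with the median added the sum reads 5.2 kcal/mol and misses by 0.2 kcal/mol: within the allowance. The 127 steps counted include this step.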